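What does this step do to its atoms, and what can I carry from it to a further step of its class?

Begin with the groups on the reacting atoms, as drawn in `C1CC1[NH2+:1][BH3-:4].C/[N:8]=[CH:9]/C1CC1>>C1CC1[NH:1][BH2:4].C[NH:8][CH2:9]C1CC1`. On the left, N1 carries a cyclopropyl ring, B4, H1 and one further hydrogen, with a formal plus charge; B4 carries H4 and two further hydrogens, with a formal minus charge. In the imine, N8 carries a methyl group, C9 carries a cyclopropyl ring and one hydrogen, and a double bond joins the two atoms.

The step drawn here, read from left to right, is a transfer of two hydrogens from an amine borane to an imine.

Now read the right side. One product carries neither formal charge: N1 has the cyclopropyl ring, B4 and one hydrogen, and B4 has two hydrogens. The other product is an amine: N8 bears the methyl group, the former H1 and C9, and C9 bears the cyclopropyl ring, the former H4 and one further hydrogen. H1 passes from N1 to N8: H1-N1 breaks and H1-N8 forms. H4 passes from B4 to C9: B4-H4 breaks and H4-C9 forms. C9-N8 drops to a single bond.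

All energies are electronic energies in the gas phase; each reaction energy is taken between the separate, relaxed molecules of the two sides; the geometries come from B3LYP-D3(BJ)/def2-SVP and stay the same at both levels. For this step the calculation gives a reaction energy of -23.8 kcal/mol at B3LYP-D3(BJ)/def2-SVP and of -22.6 kcal/mol at B3LYP-D3(BJ)/def2-TZVP: the reaction energy shifts by +1.2 kcal/mol. For this class (127 counted steps), the median shift is +1.1 kcal/mol and eight of ten fall between +0.5 kcal/mol and +1.8 kcal/mol; this step, one of those counted, lies inside that span. With a further step of this class in hand, add 1.1 kcal/mol to the value at B3LYP-D3(BJ)/def2-SVP, and the result estimates its reaction energy at B3LYP-D3(BJ)/def2-TZVP, with a margin of 0.7 kcal/mol, as far as that span reaches from the median; the margin is on the shift between the two levels alone, not on how accurate either level is. Applied to this step, the rule turns -23.8 kcal/mol into -22.7 kcal/mol (plus 1.1 kcal/mol); the calculation at B3LYP-D3(BJ)/def2-TZVP has -22.6 kcal/mol, 0.1 kcal/mol away, inside the margin.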